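Start with the groups. In `CS(=O)(=O)[N:5]=[N+:1]=[N-:2].CO/[CH:7]=[CH:3]/C>>CO[C@H:7]1[N:2]=[N:1][N:5](S(C)(=O)=O)[C@@H:3]1C`, N5 carries a methylsulfonyl group, C7 carries a methoxy group and C3 carries a methyl group, while N2, at the open end of the nitrogen chain, carries no group and N1 sits between the two. Partner A is `CS(=O)(=O)[N:5]=[N+:1]=[N-:2]`, which bears N1, N2 and N5, and partner B is `C/[CH:3]=[CH:7]/OC`, which bears C3 and C7. The step drawn here, read from left to right, is a 1,3-dipolar cycloaddition of an azide to an alkene.

Two bonds form, N5-C3 and N2-C7, and they close a ring of five atoms: C7, N2, N1, N5 and C3. The C3-C7 double bond drops to a single bond, and N5-N1 drops to a single bond as well. In the ring, the methoxy group stands on the carbon joined to N2, and the methyl group stands on the carbon joined to N5. The charges are IAO charges and the bond orders are of Wiberg's kind, in the IAO basis, at B3LYP-D3(BJ)/def2-SVP.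

Does each end of the chain reach its carbon at the same moment, or does one new bond run ahead of the other? Does the path pause at an intermediate? Which orbitals of the two partners lie closest? And how high is the climb?

Take the intermediate question. The path runs in one stage. The saddle point, with a single imaginary frequency of 375i cm-1, has 2.15 Å for N5-C3 and 2.17 Å for N2-C7 at the transition state. The product carries an N5-C3 distance of 1.48 Å at the product end of the path and an N2-C7 distance of 1.49 Å.

Now the pace of the two new bonds. Along the path N2-C7 and N5-C3 change together. N5-C3 has covered 34% of the way to its product bond order at the transition state, and N2-C7 has covered 36% of the way to its product bond order. The pair shows a synchronicity of 0.97 at the transition state. Where does that place the saddle point between the two ends? The transition state is early. The two bonds drawn double that end up single show an N5-N1 bond order of 1.30 at the transition state and a C3-C7 bond order of 1.43.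

On the orbitals, the gap from the HOMO of partner B to the LUMO of partner A at B3LYP-D3(BJ)/def2-SVP, 3.9 eV, is smaller than the gap from the HOMO of partner A to the LUMO of partner B at B3LYP-D3(BJ)/def2-SVP, 9.3 eV.

That leaves the energy. What follows is free energy (low modes after Grimme, 1 M) at ωB97M-V/def2-TZVP on geometries from B3LYP-D3(BJ)/def2-SVP in the gas phase, with each barrier counted from the complex of the two partners, wherever nothing else is named. The calculation gives a barrier of 28.8 kcal/mol at ωB97M-V/def2-TZVP//B3LYP-D3(BJ)/def2-SVP in the gas phase, in free energy (low modes after Grimme, 1 M), above the complex of the two partners. The step ends with a reaction energy of -19.0 kcal/mol at ωB97M-V/def2-TZVP//B3LYP-D3(BJ)/def2-SVP in the gas phase, in free energy (low modes after Grimme, 1 M), between the minima at the two ends of the path.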